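`COc1ccccc1[C:1](=[CH2:9])[CH2:2][Se@:3](C)=[O:7]`

Let us start with what stands on the board. C1 carries an aryl ring with a methoxy group on the ring carbon next to the point of attachment, and it is joined to two methylene ends, C9 by a double bond and C2 by a single bond. C2 is bonded to selenium, Se3, and Se3 carries a methyl group and the oxygen O7. We write the step out: `COc1ccccc1[C:1](=[CH2:9])[CH2:2][Se@:3](C)=[O:7]>>COc1ccccc1[C:1]([CH2:9][O:7][Se:3]C)=[CH2:2]`. As drawn, from left to right, this step is a [2,3]-sigmatropic rearrangement of an allylic sulfoxide or selenoxide (the Mislow-Evans type).

Reading across the arrow, C9-O7 forms and C2-Se3 breaks in the same step. C1-C2 rises to a double bond, C9-C1 drops to a single bond, and Se3-O7 drops to a single bond. At the transition state the reacting atoms C1, C2, Se3, O7 and C9 form a ring of five atoms.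

What might we say from the structures alone? The forecaster reasoned that the selenium-oxygen double bond was weak and highly polarized. It reasoned that the carbon-selenium bond to be lost was weak too, and that the new oxygen-carbon bond was strong. It thought that little bonding energy would have to be paid up front, so the barrier should stay low. The forecaster thought the aryl ring on C1 would lower the barrier somewhat. The forecaster expected a clearly negative reaction energy, with two weak bonds traded for a strong carbon-oxygen bond and a conjugated alkene, though it was mistaken to count the alkene as a gain, since the reactant's alkene is already conjugated with the aryl ring.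

Now the height itself. The setting, unless another is named: electronic energy, ωB97M-V/def2-TZVP//B3LYP-D3(BJ)/def2-SVP, the gas phase, with a barrier measured from the reactant at its lowest located minimum. For the climb to the saddle point, the calculation finds a barrier of 18.2 kcal/mol at ωB97M-V/def2-TZVP//B3LYP-D3(BJ)/def2-SVP in the gas phase, in electronic energy, above the reactant at its lowest located minimum. The blind forecast of 12.0 kcal/mol for the barrier in electronic energy above the reactant at its lowest located minimum at ωB97M-V/def2-TZVP//B3LYP-D3(BJ)/def2-SVP in the gas phase was 6.2 kcal/mol too low.

Where does that count begin? The path has its own minimum on the reactant side, and we may start there as well. From that point we have a barrier of 18.4 kcal/mol at ωB97M-V/def2-TZVP//B3LYP-D3(BJ)/def2-SVP in the gas phase, in electronic energy, above the minimum at the reactant end of the path.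

Next we leave the geometries alone and change only the method for the energies. With the saddle point and the minima on both sides kept as optimised at B3LYP-D3(BJ)/def2-SVP, the barrier in electronic energy above the reactant at its lowest located minimum in the gas phase comes to 10.8 kcal/mol at B3LYP-D3(BJ)/def2-SVP, 15.0 kcal/mol at PBE0-D3(BJ)/def2-TZVP, 19.3 kcal/mol at ωB97X-D/def2-TZVP and 18.2 kcal/mol at ωB97M-V/def2-TZVP. Two of these we set against the level that made the geometries. We note that going from B3LYP-D3(BJ)/def2-SVP to PBE0-D3(BJ)/def2-TZVP//B3LYP-D3(BJ)/def2-SVP, in electronic energy in the gas phase, raises the barrier, counted from the reactant at its lowest located minimum, by 4.2 kcal/mol. We note as well that going from B3LYP-D3(BJ)/def2-SVP to ωB97X-D/def2-TZVP//B3LYP-D3(BJ)/def2-SVP, in electronic energy in the gas phase, raises the barrier, counted from the reactant at its lowest located minimum, by 8.5 kcal/mol.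

Finally, where does the step lead? We write a reaction energy of -16.7 kcal/mol at B3LYP-D3(BJ)/def2-SVP in the gas phase, in electronic energy, between the minima at the two ends of the path. We also write a reaction energy of -13.0 kcal/mol at ωB97M-V/def2-TZVP//B3LYP-D3(BJ)/def2-SVP in the gas phase, in electronic energy, between the minima at the two ends of the path. The step ends with a reaction energy of -13.4 kcal/mol at ωB97M-V/def2-TZVP//B3LYP-D3(BJ)/def2-SVP in the gas phase, in electronic energy, between the reactant and the product, each at its lowest located minimum. The blind forecast of -16.0 kcal/mol for the reaction energy in electronic energy between the reactant and the product, each at its lowest located minimum at ωB97M-V/def2-TZVP//B3LYP-D3(BJ)/def2-SVP in the gas phase was 2.6 kcal/mol too low.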